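Question: how high is the barrier when methane `C` exchanges partners with `[H]/N=C(\N)N(C)N` to give `[H]/N=C(/C)N` and `CNN`, and what does the transition state look like?

The forecaster pictured one four-centre exchange with neither radicals nor ions. It reasoned that the four reacting atoms would have to sit in one small ring, with the hydrogen on one edge and the methyl carbon on the other. The forecaster judged methane to be the worst possible partner for such an exchange. It reasoned that the carbon-hydrogen bond of methane should be strong and unpolarised, and that methane would offer no lone pair and no pi system to support a partly made bond. The forecaster thought that the amidine carbon would be a poor acceptor for an incoming carbon. It thought that the hydrazine nitrogen would be only weakly basic, so that it should not pull the hydrogen over easily. The forecaster assumed that the bonds lost and the bonds made would be of like strength. The forecaster concluded that the barrier should be very high, and that the transition state should be central. It expected a carbon-carbon contact that was still long and only partly made, and it expected a carbon-hydrogen bond that was stretched but not gone.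

The drawn structures fix the bookkeeping. The labelled reaction is `[H]/N=[C:3](\N)[N:5](C)N.[CH4:2]>>[H]/N=[C:3](\N)[CH3:2].C[NH:5]N`. H2-C2 of methane breaks and N5-C3 breaks. C2-C3 forms and N5-H2 forms. The atoms H2, C2, C3 and N5 make up a ring of four atoms at the transition state. In the products the methyl carbon C2 stands on C3, and N5 carries the former H2.

The geometry comes next. The calculation gives a saddle point with C2-C3 at 2.49 Å and N5-H2 at 1.06 Å and H2-C2 at 1.97 Å and N5-C3 at 1.53 Å at the transition state.

To turn lengths into shares of change a convention is needed: charges are IAO charges and bond orders are Wiberg bond orders in the IAO basis, at B3LYP-D3(BJ)/def2-SVP on the data set's geometries. For the pair that involves the hydrogen, the calculation gives a bond order of 0.72 for N5-H2 at the transition state and a bond order of 0.13 for H2-C2. For the pair at C3 it gives a bond order of 0.23 for C2-C3 and a bond order of 0.83 for N5-C3. On the two bonds at H2: H2-C2 has made 86% of its change in bond order, and N5-H2 has made 78% of its change in bond order. On the two bonds at C3: C2-C3 has made 23% of its change in bond order, and N5-C3 has made 24% of its change in bond order. Two direct comparisons can be placed: H2-C2 is further along than C2-C3 at the transition state, and at the transition state, N5-C3 is less advanced than N5-H2. Over the whole ring, on average the four forming and breaking bonds stand at 53% of their change in bond order at the transition state. The calculation also gives a synchronicity of 0.63 at the transition state. The charges in the ring show C2 with a charge of -0.83 e at the transition state and H2 with a charge of 0.29 e.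

Now the energies, and with them a convention: unless something else is named, an energy here is an electronic energy at B3LYP-D3/TZVP in the gas phase, and a barrier is counted from the separate reactants, each as the data set optimised it on its own. Bond orders and charges are ours, at B3LYP-D3(BJ)/def2-SVP on the geometries of the RGD1 data set; the energies are that set's own, at B3LYP-D3/TZVP; the set assigned the saddle point to this reaction with a trained classifier, and it reports no path followed from it at a DFT level. The calculation gives a barrier of 76.7 kcal/mol in electronic energy at B3LYP-D3/TZVP in the gas phase (above the separate reactants, each as the data set optimised it on its own). Between the two sides it gives a reaction energy of 6.4 kcal/mol in electronic energy at B3LYP-D3/TZVP in the gas phase (between the molecules of the two sides, each as the data set optimised it on its own). For the back reaction it gives a reverse barrier in electronic energy at B3LYP-D3/TZVP in the gas phase (above the separate products, each as the data set optimised it on its own) that comes to 70.4 kcal/mol.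

The verdicts come item by item. On the barrier: the blind forecast of 78.0 kcal/mol for the barrier in electronic energy at B3LYP-D3/TZVP in the gas phase (above the separate reactants, each as the data set optimised it on its own) came out 1.3 kcal/mol too high, which counts as a hit. On the position of the transition state: the blind forecast that the transition state would be central holds: the transition state is central. On the carbon-carbon distance: the blind forecast of 2.15 Å for C2-C3 at the transition state came out 0.34 Å too short. On the carbon-hydrogen distance: the forecast of 1.35 Å for H2-C2 came out 0.62 Å too short.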